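`F/[CH:6]=[CH:9]/[CH2:2][Si:8](F)(F)F>>F[C@H:6]([CH:9]=[CH2:2])[Si:8](F)(F)F`

`F[Si:8](F)(F)[CH2:2]/[CH:9]=[CH:6]/c1cccnc1>>F[Si:8](F)(F)[C@@H:6](c1cccnc1)[CH:9]=[CH2:2]`

One class holds both reactions shown: taken from left to right as drawn, either one is a 1,3-silyl shift of an allylsilane.

A single change distinguishes the two structures: the group on C6, a fluorine atom in the fluoro member and a 3-pyridyl ring in the 3-pyridyl member. On the left-hand side of each reaction stands an allylsilane built on a three-carbon chain: the trifluorosilyl group, with its silicon Si8, is bonded to the methylene carbon C2, C2 is bonded to C9, and C9 is joined by a double bond to C6. On the right-hand side stands a branched isomer: C6 carries the trifluorosilyl group, and the chain through C9 ends in the terminal methylene carbon C2. For both members, the right-hand side has the new bond Si8-C6, and Si8-C2 is lost. C2-C9 rises to a double bond, and C9-C6 drops to a single bond. The changed group is attached directly to C6 on both sides, and C6 is itself an atom whose bonds change. The fluorine atom has its one bond to C6, and the pyridine ring is joined to C6 through one of its ring carbons.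

The four reaction energies are electronic energies, computed for the gas phase; for both members the reaction energy is taken between the reactant and the product, each at its lowest located minimum, right-hand side less left-hand side; the four numbers rest on the structures optimised at B3LYP-D3(BJ)/def2-SVP; lower means more negative or less positive, and a lower member is named only where the two differ by more than 1.0 kcal/mol.

For the reaction energy at M06-2X/def2-TZVP the calculation returns 9.0 kcal/mol for the fluoro member and 6.3 kcal/mol for the 3-pyridyl member; the two differ by 2.7 kcal/mol, with the 3-pyridyl member the lower.

The fluoro member's reaction energy at ωB97M-V/def2-TZVP amounts to 8.7 kcal/mol, the 3-pyridyl member's to 5.5 kcal/mol; the 3-pyridyl member's reaction energy is the lower of the two, by 3.2 kcal/mol.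

The difference, the 3-pyridyl member's reaction energy less the fluoro member's, is what a formal exchange would cost or give: the 3-pyridyl member's reaction forwards together with the fluoro member's backwards.

The shifts from M06-2X/def2-TZVP to ωB97M-V/def2-TZVP are -0.3 kcal/mol (the fluoro member) and -0.8 kcal/mol (the 3-pyridyl member); that takes the difference from -2.7 kcal/mol to -3.2 kcal/mol: a change of 0.5 kcal/mol.

In this class, where 245 pairs of 186 reactions are counted, a reaction energy shifts by 0.5 kcal/mol in the median, a difference by 0.2 kcal/mol (sizes only); eight in ten differences change by 0.6 kcal/mol at most; 123 pairs can be ranked at M06-2X/def2-TZVP, and at ωB97M-V/def2-TZVP the ranking is unchanged in 99, reversed in none and lost, as too close, in 24; this pair is part of that count.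

On a further pair from this class, take the difference at ωB97M-V/def2-TZVP to be its value at M06-2X/def2-TZVP: within 0.6 kcal/mol of that value eight times out of ten; the lower member stays the lower in 99 of 123 pairs that can be ranked; single reaction energies are shifted at least twice as much, 0.5 kcal/mol against 0.2 kcal/mol in the median; the accuracy of either level is not what these counts test.

For this pair the rule is off by 0.5 kcal/mol, a miss within the 0.6 kcal/mol that covers eight pairs in ten; at M06-2X/def2-TZVP as at ωB97M-V/def2-TZVP, the lower reaction energy belongs to the 3-pyridyl member.

How often such an estimate holds was counted on some computed cases of the class; for further cases it may hold less often.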